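Take the bonds you have to make and break in `C[N@@+:5](c1ccc(Br)cc1)([CH2:8][C:9]#[CH:6])[O-:3]>>C[N:5](c1ccc(Br)cc1)[O:3][CH:6]=[C:9]=[CH2:8]`: C6-O3 forms and C8-N5 breaks. As drawn, from left to right, this step is a [2,3] shift of propargylamine N-oxides to O-allenyl hydroxylamines. What is the reactant, then? It is an amine oxide: N5 carries a formal positive charge, and O3, bonded to it, carries a formal negative charge. What else sits at N5? You find a methyl group, a benzene ring with bromine para to N5, and the methylene carbon C8. That makes four different substituents, and N5 is drawn as a stereocentre. From C8 the chain runs to C9, and C9 is triple-bonded to C6, the terminal carbon with one hydrogen. And the product? It is a neutral molecule with no formal charges, in which O3 links N5 to C6. What becomes of the chain? C9-C8, drawn single in the reactant, rises to a double bond. C6-C9, drawn triple there, is a double bond in the product. C8 is now a methylene end, and C6 bears its hydrogen and O3. You can see that the three-carbon chain is attached through C8 in the reactant and through C6 in the product.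

No structure was relaxed in a solvent model: each such model acts on the gas-phase geometries as they are; every barrier is taken from the reactant at its lowest located minimum; one level serves throughout, B3LYP-D3(BJ)/def2-SVP, and the energies are electronic. This step has a barrier of 12.6 kcal/mol in the gas phase and one of 13.8 kcal/mol in a conductor-like polarizable continuum model of toluene: the change of medium shifts the barrier by +1.2 kcal/mol. Looking at all 36 counted steps of this class, the same change of medium shifts the barrier by +1.6 kcal/mol in the median, and by +1.1 kcal/mol to +2.5 kcal/mol in eight of ten; this step belongs to those counted and lies within that span. Turning to a further step of this class, the class's rule gives that step's barrier in the conductor-like model of toluene as the one in the gas phase plus 1.6 kcal/mol, in most cases within 0.9 kcal/mol (so far does the span reach from its median); the margin is as wide as the shift scatters in the class and says nothing of a model's accuracy; the margin of this class is larger than half of its median shift (0.9 kcal/mol against 1.6 kcal/mol): in eight of ten counted steps the barrier shifts the same way, by +1.1 kcal/mol at one end and +2.5 kcal/mol at the other, so the class gives the direction and not the size. This step's barrier by the rule is 12.6 kcal/mol plus 1.6 kcal/mol, which is 14.2 kcal/mol, and the calculation in the conductor-like model of toluene has 13.8 kcal/mol; the gap, 0.4 kcal/mol, lies inside the margin; the barrier in the gas phase, left as it is, lies 1.2 kcal/mol from the value computed in the conductor-like model of toluene.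

How often such an estimate holds was counted on some computed cases of the class; for further cases it may hold less often.

B3LYP-D3(BJ)/def2-SVP puts this step's gas-phase barrier too low: on the same geometries ωB97M-V/def2-TZVP gives 22.6 kcal/mol.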